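I start with what is drawn. The diene is `F[C:9]([CH:7]=[CH2:2])=[CH2:6]`. C9 carries the fluorine; C2 and C6 are its two methylene ends. The other molecule is `N#C/[CH:1]=[CH:8]/Cl`. C1 carries the cyano group and C8 carries the chlorine.

Which bonds must change? C2-C1 forms. C6-C8 forms. That closes the six-membered ring of `N#C[C@H:1]1[CH2:2][CH:7]=[C:9](F)[CH2:6][C@@H:8]1Cl`. C7-C9 rises to a double bond. C2-C7, C9-C6 and C1-C8 each drop to a single bond. The saddle point is the exo one.

How high is it? The forecaster reasoned that the cyano group pulls electrons from its alkene and so should ease the climb. It thought the chlorine would add next to nothing. The forecaster judged that a withdrawing fluorine on the diene should not help. It expected the exo arrangement to cost something extra, and it expected the diene to pay for reaching its reactive shape. For the reaction energy, the forecaster reasoned that trading two pi bonds for two sigma bonds should release a great deal of energy, and it expected the lost conjugation of the cyano group to take something back.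

Now I need a convention: the level is ωB97M-V/def2-TZVP//B3LYP-D3(BJ)/def2-SVP in the gas phase and the energies are given in electronic energy, unless something else is named; a barrier is counted from the separated molecules. With that fixed, the calculation finds a barrier in electronic energy above the separated molecules at ωB97M-V/def2-TZVP//B3LYP-D3(BJ)/def2-SVP in the gas phase that comes to 20.7 kcal/mol. On the climb, the blind forecast of 22.0 kcal/mol for the barrier in electronic energy above the separated molecules at ωB97M-V/def2-TZVP//B3LYP-D3(BJ)/def2-SVP in the gas phase was 1.3 kcal/mol too high, which counts as a hit. Across the whole step I get a -48.8 kcal/mol reaction energy in electronic energy between the separate, relaxed molecules of the two sides at ωB97M-V/def2-TZVP//B3LYP-D3(BJ)/def2-SVP in the gas phase. The blind forecast of -37.0 kcal/mol for the reaction energy in electronic energy between the separate, relaxed molecules of the two sides at ωB97M-V/def2-TZVP//B3LYP-D3(BJ)/def2-SVP in the gas phase was 11.8 kcal/mol too high.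

Next question: from where do I count? With the other starting point I read a barrier in electronic energy above the complex of the two partners at ωB97M-V/def2-TZVP//B3LYP-D3(BJ)/def2-SVP in the gas phase that comes to 22.2 kcal/mol. At the geometry's own level, counted from the complex of the two partners the barrier in electronic energy at B3LYP-D3(BJ)/def2-SVP in the gas phase is 2.7 kcal/mol higher than counted from the separated molecules. One caution: in a basis of this size each partner borrows the other's basis functions once the two are close, which lowers the complex and the transition state by a few kcal/mol against the separated molecules (basis-set superposition).

Now the same geometries at other levels: the barrier in electronic energy above the separated molecules in the gas phase, always with the saddle point and the minima on both sides as optimised at B3LYP-D3(BJ)/def2-SVP, comes to 14.5 kcal/mol at B3LYP-D3(BJ)/def2-SVP, 16.7 kcal/mol at M06-2X/6-31G(d), 19.9 kcal/mol at M06-2X/def2-TZVP and 20.7 kcal/mol at ωB97M-V/def2-TZVP. One shift I note: going from B3LYP-D3(BJ)/def2-SVP to M06-2X/def2-TZVP//B3LYP-D3(BJ)/def2-SVP, in electronic energy in the gas phase, raises the barrier, counted from the separated molecules, by 5.5 kcal/mol.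

Solvent comes at the end. For acetonitrile, going from the gas phase to the SMD (solvation model based on density) continuum model of acetonitrile at B3LYP-D3(BJ)/def2-SVP, in electronic energy, lowers the barrier, counted from the separated molecules, by 1.3 kcal/mol. For toluene, going from the gas phase to the SMD (solvation model based on density) continuum model of toluene at B3LYP-D3(BJ)/def2-SVP, in electronic energy, moves the barrier, counted from the separated molecules, by 0.4 kcal/mol, which counts as about the same.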